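`[Rh+2:2]<-1<-2<-3<-4(<-[c]5(C)[c]4([c-]1([c]2(C)[c]35C)C)C)([O:4]C(=[O:6])C(C)(C)C)<-[n:1]1c(nccc1)-c1[cH:5]c(-c2cccc3c2cccc3)nn1CC`

A pyrazole bearing a pyrimidine, a naphthyl group and an ethyl group sits on rhodium Rh2 through the pyrimidine nitrogen N1, and its ring carbon C5, which carries H5, stands between the carbon holding the pyrimidine and the carbon holding the naphthyl group. The step runs thus: `[Rh+2:2]<-1<-2<-3<-4(<-[c]5(C)[c]4([c-]1([c]2(C)[c]35C)C)C)([O:4]C(=[O:6])C(C)(C)C)<-[n:1]1c(nccc1)-c1[cH:5]c(-c2cccc3c2cccc3)nn1CC>>[Rh+2:2]<-1<-2<-3<-45(<-[n:1]6cccnc6-c6n(CC)nc([c:5]56)-c5c6c(cccc6)ccc5)(<-[O:4]=C(C(C)(C)C)[OH:6])<-[c]5([c-]4([c]3([c]1(C)[c]52C)C)C)C` The step is a metalation of an aromatic carbon by rhodium, with the proton passed to a bound carboxylate. As drawn, Rh2-C5 and H5-O6 form, and C5-H5 breaks. This is a single step of the cycle, from a complex treated as already formed. In the starting complex Rh2 bears pentamethylcyclopentadienyl and pivalate. The pivalate reaches Rh2 through O4, and O6 is its carbonyl oxygen. Though it is not drawn, at the start C5 is in contact with Rh2. The start is the form with one carboxylate arm free, and the cost of reaching it from the chelate is left out. The whole bears a single positive charge, and no counterion was included. Behind energies and coordinates stands OrbMol v2, which is a neural network potential.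

The forecast saw the structures, the kind of step and a remark on the starting form, and no number. It took the metal for a crowded, electron-poor cationic centre whose last site was only weakly filled by C5, a pre-organised contact that promised a smaller barrier than one counted from a chelating carboxylate, as no arm had to open and the ring need not swing into place. It judged O6 quite basic, helped by the electron-rich tert-butyl group and lying near H5, and the hydrogen on C5 moderately acidic, which pointed to a concerted transfer. It placed the main costs in turning the two linked heteroaryl rings towards coplanarity for the metallacycle and in the crowding between the naphthyl group beside C5 and the methylated ring, and it settled on a modest barrier. At the transition state it pictured Rh2-C5 as almost bonded, only a little longer than a finished metal-aryl bond, and C5-H5 stretched to a mid-way value with the proton roughly shared. For the product it weighed the strong metal-carbon bond and the new chelate against the lost anionic oxygen donor and fresh strain, with the acid still held through its carbonyl oxygen, and it arrived at a net change slightly downhill.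

OrbMol v2 approximates ωB97M-V/def2-TZVPD, and a small network trained at this level on like steps corrected the electronic energies. Zero-point energy is missing from the electronic energies, and a hydrogen moves in this step. Energies are gas-phase electronic energy, measured from the first minimum. This step has a barrier of 10.6 kcal/mol. A single starting conformer underlies the barrier. For the barrier the guess came to 11.0 kcal/mol, 0.4 kcal/mol too high. The step ends 3.8 kcal/mol below its start. The end form faces a barrier of 14.4 kcal/mol for the way back. The guess for end minus start, -2.0 kcal/mol, proved 1.8 kcal/mol too high.

The finished ring runs through Rh2, N1, the pyrimidine carbon, the pyrazole carbon and C5, and pivalic acid stays on the metal through O4, now its carbonyl oxygen. Rh2-C5 runs from 2.48 Å at the outset to 2.17 Å at the top and to 2.04 Å at the finish. For Rh2-C5 at the saddle point the forecast came to 2.22 Å, 0.05 Å too long. C5-H5 is 1.09 Å at the outset and 1.33 Å at the top. The guess of 1.36 Å for C5-H5 at the transition state turned out 0.03 Å too long. H5-O6 runs from 1.30 Å at the top to 0.99 Å at the finish. The angle C5-H5-O6 measures 172° at the top. At the outset Rh2-O4 is 2.06 Å, at the top 2.11 Å, at the finish 2.18 Å. Rh2-N1 keeps the value 2.14 Å from start to end. The angle N1-Rh2-C5 is 77° at the top and 78° at the finish, and the angle O4-Rh2-C5 is 97° at the top.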